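On seeing `n1c2c(OC3CCN(CC3)C(OC(C)(C)C)=O)nc[n:1]c2n(n1)-c1ccc(cc1)S(C)(=O)=O.[CH3:5][Br:3]>>O=S(C)(c1ccc(-n2c3c(nn2)c(OC2CCN(C(OC(C)(C)C)=O)CC2)nc[n+:1]3[CH3:5])cc1)=O.[Br-:3]`, the forecaster thought of charge: two neutral partners would give a cation and an anion. As drawn, the step is a displacement of halide from an alkyl halide by a pyridine-type nitrogen. N1 belongs to a six-membered ring that holds a second nitrogen and is fused to a five-membered ring of three nitrogens. The methyl carbon C5 carries Br3 in the bromomethane; N1-C5 forms and C5-Br3 breaks.

The forecaster pictured the in-plane lone pair of N1 attacking C5 from the back. The forecaster reasoned that nothing around the partners would bear the growing charges. It expected only the attraction between the departing bromide and the ring cation to offset their separation. The forecaster judged N1 a poor nucleophile. The second ring nitrogen and the fused triazole were thought to pull density away from it. The strongly withdrawing sulfonyl group on the aryl ring should add to this effect. The alkoxy group was thought to donate only a little. The large polarizable framework and the sulfonyl and carbamate dipoles might stabilise the charge-separated structure somewhat, and bromide should serve as a good leaving group. The forecaster inferred its barrier from these opposing factors. The forecaster reasoned that a poor nucleophile and an anion leaving with nothing around it would both push the saddle point late. It expected the carbon-bromine bond to be strongly stretched at the saddle point, with the forming N1-C5 bond fairly short.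

The height of the barrier comes next. The zero is the two partners' complex, with gas-phase electronic energy, where nothing else is named. The energies and structures are those of OrbMol v2, which is a neural network potential. For this step the calculation arrives at a 34.8 kcal/mol barrier. The blind forecast of 31.0 kcal/mol for the barrier lies 3.8 kcal/mol under the calculated value. The path began from one initial conformer.

Now the geometry. The optimised structure places N1-C5-Br3 at 177° in the transition structure. GFN2-xTB supplied charges and Wiberg bond orders. The two changing bonds show an N1-C5 bond order of 0.38 at the saddle and a C5-Br3 bond order of 0.54.

The leaving side deserves a closer reading: the calculation pairs a C5-Br3 distance of 1.94 Å in the path's first minimum with C5-Br3 at 2.50 Å at the saddle point. The forecast of 2.50 Å for C5-Br3 is exactly the calculated value. On the forming side, the computed structures have N1-C5 of length 1.49 Å at the path's product end and an N1-C5 distance of 1.92 Å at the saddle point. The guess of 1.97 Å for N1-C5 is 0.05 Å longer than the calculated value. The potential imitates ωB97M-V with def2-TZVPD.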